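Groups at the reacting atoms in `C/[C:8](=[N:3]\c1ccccc1F)[O:6][c:9]1ccccc1>>C[C:8]([N:3](c1ccccc1F)[c:9]1ccccc1)=[O:6]`: C8 carries a methyl group, N3 carries a phenyl ring with fluorine on the ring carbon next to the one bound to nitrogen, and O6 carries a plain phenyl ring through its ring carbon C9. The step drawn here, read from left to right, is a Chapman rearrangement.

Left side, `C/[C:8](=[N:3]\c1ccccc1F)[O:6][c:9]1ccccc1`: an aryl imidate, one neutral molecule with no formal charges. C8 is double-bonded to N3 and single-bonded to O6, and it has the methyl group as its third neighbour. N3 has two neighbours here, C8 and the fluorinated ring. O6 bridges C8 and C9.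

Right side, `C[C:8](=[O:6])[N:3]([c:9]1ccccc1)c1ccccc1F`: an acetamide, again neutral and with no formal charges, and an isomer of the left side. Its nitrogen N3 now has three neighbours: C8, the fluorinated ring and the phenyl ring through C9. O6 is a carbonyl oxygen with C8 as its one neighbour.

Bond changes, read from the two drawings: C9-N3 forms and is the new bond on the product side. C9-O6 breaks and is gone from the product side. C9 passes from O6 to N3. O6-C8 rises to a double bond. C8-N3 drops to a single bond. Note for later: the two ring positions flanking C9 carry hydrogen, while one ring position flanking the nitrogen-bound carbon of the other ring carries the fluorine.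

Both levels are run on one set of geometries, from B3LYP-D3(BJ)/def2-SVP; reaction energies are differences between the reactant and the product, each at its lowest located minimum; all energies are electronic energies in the gas phase. From B3LYP-D3(BJ)/def2-SVP to ωB97M-V/def2-TZVP this step's reaction energy goes from -15.1 kcal/mol to -13.9 kcal/mol; the shift is +1.2 kcal/mol. Among the 151 steps counted for this class, the shift has its median at +1.2 kcal/mol; 0.0 kcal/mol to +2.1 kcal/mol holds eight of ten; this step is among those counted and lies inside that span. With a further step of this class in hand, the class's rule gives its reaction energy at ωB97M-V/def2-TZVP as the one at B3LYP-D3(BJ)/def2-SVP plus 1.2 kcal/mol, with a margin of 1.2 kcal/mol, that span's farthest reach from its median; what the margin covers is the shift's spread among the counted steps, not the error of either level. Worked on this step, -15.1 kcal/mol plus 1.2 kcal/mol makes -13.9 kcal/mol: the value at ωB97M-V/def2-TZVP, to the tenth.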